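`[cH:8]1[cH:6][n:9][n:7][cH:11][n:10]1.CCS[CH:2]=[CH2:1]`

Start with what sits where. The ethylthio group sits on C2 of the alkene, and C1 at the other end is a bare methylene. The other partner is a six-membered ring with three nitrogens in it. In that ring C11 stands between N7 and N10. C6 has N9 on one side and C8 on the other, and N7 and N9 are bonded to each other.

Written out, the step is `[cH:8]1[cH:6][n:9][n:7][cH:11][n:10]1.CCS[CH:2]=[CH2:1]>>CCS[C@@H:2]1[C@@H:11]2[N:7]=[N:9][C@@H:6]([CH:8]=[N:10]2)[CH2:1]1`.

As drawn, from left to right, this step is a Diels-Alder reaction of an azine with an alkene or allene.

Two bonds form: C6-C1 and C11-C2. In the drawn product C1-C2 drops to a single bond, while N9-N7 and C8-N10 each rise to a double bond. C6 and C11 are then linked by three bridges: N7 and N9, C8 and N10, C1 and C2. The sulfur stays on C2.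

From these structures one would expect the ring to be the electron-poor partner, with its three nitrogens pulling density from C11 and C6. The vinyl sulfide should then be the electron-rich partner. The forecaster reasoned that the sulfur lone pair would push density onto C1 and make it the nucleophilic end. C2 should stabilize positive charge as the carbon bearing sulfur. With the partners polarized this way, C6-C1 should move ahead of C11-C2 along the path. The forecaster expected no intermediate since a thioether should be a weaker donor than an amine; it reasoned that the second bond would close on the same slope and that the path would run in one stage. Sulfur donation should lower the barrier relative to an unactivated alkene, and the electron deficiency of the ring should lower it further. The forecaster judged that bond making would be under way and incomplete at the saddle, with the transition state lying central.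

Now to the path: the level is B3LYP-D3(BJ)/def2-SVP in the gas phase, the energies are given in electronic energy and a barrier is counted from the complex of the two partners, unless something else is named. Charges are IAO charges and bond orders are Wiberg bond orders in the IAO basis.

Watch C6-C1 and C11-C2 along the stretch: 1% of the way along the stretch of the path in which the bonds change, the electronic energy at B3LYP-D3(BJ)/def2-SVP in the gas phase lies 10.0 kcal/mol above the complex of the two partners; C6-C1 measures 2.58 Å (bond order 0.06), C11-C2 measures 2.70 Å (0.04).

Where does the transition state lie? The transition state comes at 52% of the stretch of the path in which the bonds change. The blind forecast that the transition state would be central holds: judged by how far the bond changes have come at the transition state, 43% on average (under 40% early, over 60% late), the transition state is central; the per cent of the stretch says where it lies on the way, which is another measure.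

How high is the climb? The calculation puts it at a 28.0 kcal/mol barrier in electronic energy above the complex of the two partners at ωB97M-V/def2-TZVP//B3LYP-D3(BJ)/def2-SVP in the gas phase. Beside that stands a 25.5 kcal/mol barrier in electronic energy above the complex of the two partners at B3LYP-D3(BJ)/def2-SVP in the gas phase. The blind forecast of 22.0 kcal/mol for the barrier in electronic energy above the complex of the two partners at B3LYP-D3(BJ)/def2-SVP in the gas phase turned out 3.5 kcal/mol too low.

Do the two new bonds change together or one after the other? C6-C1 reaches half of its change at 51% of the stretch of the path in which the bonds change, and C11-C2 reaches half of its change at 64% of that stretch. The blind forecast that C6-C1 would change before C11-C2 along the path has the numbers leaning in its favor: they put C6-C1 ahead, though not by enough on every measure for a firm call.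

As for the shape of the path, the forecast that the path would run in one stage holds: the path runs in one stage.

Back to C6-C1 and C11-C2: 75% of the way along the stretch of the path in which the bonds change, the electronic energy at B3LYP-D3(BJ)/def2-SVP in the gas phase lies 17.3 kcal/mol above the complex of the two partners; C6-C1 measures 1.75 Å (bond order 0.79), C11-C2 measures 2.03 Å (0.60).

The point at 75% of that stretch is not the path's end: its energy stands 23.2 kcal/mol above the minimum at the product end of the path. The calculation gives a reaction energy of -5.9 kcal/mol in electronic energy between the minima at the two ends of the path at B3LYP-D3(BJ)/def2-SVP in the gas phase.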